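Let us start with the bonds, here on the board: in `CC[C:1]#[N+:7][N-:2]C.c1cncc([C:9]#[CH:6])c1>>CC[c:1]1[n:7][n:2](C)[cH:6][c:9]1-c1cccnc1` we have to make C1-C9 and N2-C6, and nothing is drawn as breaking outright. The step drawn here, read from left to right, is a 1,3-dipolar cycloaddition of a nitrile imine to an alkyne. Partner A is `CC[C:1]#[N+:7][N-:2]C`, which bears C1, N2 and N7, and partner B is `[CH:6]#[C:9]c1cccnc1`, which bears C6 and C9.

Now we read the groups. In partner A, C1 carries an ethyl group, N2 carries a methyl group, and N7 stands between them with the formal positive charge, while N2 holds the formal negative one. In partner B, C9 carries the pyridine ring and C6 carries only its hydrogen. On the right of the arrow, C1, N7, N2, C6 and C9 make a five-membered ring, and the ethyl group, the methyl group and the pyridine ring all stay on their atoms. C1-N7 and C9-C6, drawn triple on the left, are triple no longer on the right.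

That leaves us several things to ask of the path. How long are the new bonds at the saddle point? Do they change in one sweep, or does an intermediate sit between them? Which partner gives electrons to the other, and what does bending each one cost? And how high is the climb?

We begin at the saddle point, where the optimised structure has lengths of 2.44 Å for C1-C9 and 2.26 Å for N2-C6 at the transition state. The path closes with C1-C9 at 1.43 Å at the product end of the path and N2-C6 at 1.36 Å. The bond orders are of Wiberg's kind, in the IAO basis and the charges are IAO charges, at B3LYP-D3(BJ)/def2-SVP. How far has each new bond come on that scale? C1-C9 has covered 14% of the way to its product bond order at the transition state, and N2-C6 has covered 18% of the way to its product bond order. The two forming bonds have made 16% of their change in bond order on average, and the saddle point is early. Does the pair change in one sweep? Along the path N2-C6 and C1-C9 change together, and the path has a single stage. What of the two bonds drawn triple on the left? The saddle point carries a C1-N7 bond order of 2.14 at the transition state and a C9-C6 bond order of 2.57.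

Which partner gives electrons? We look at the frontier orbitals of the separate molecules: the gap from the HOMO of partner A to the LUMO of partner B at B3LYP-D3(BJ)/def2-SVP, 4.2 eV, is smaller than the gap from the HOMO of partner B to the LUMO of partner A at B3LYP-D3(BJ)/def2-SVP, 6.6 eV. Now the charge itself: partner A has given up 0.12 e of charge at the transition state, and partner B has taken up 0.12 e of charge at the transition state.

We turn to energies. What follows is electronic energy at ωB97X-D/def2-TZVP on geometries from B3LYP-D3(BJ)/def2-SVP in the gas phase, with each barrier counted from the separated molecules, wherever nothing else is named. What does it cost to bend each partner into shape? The electronic distortion energy of partner B at B3LYP-D3(BJ)/def2-SVP in the gas phase, 5.5 kcal/mol, is smaller than that of partner A, 10.4 kcal/mol. Once bent, the two partners meet with an electronic interaction energy of -13.6 kcal/mol between the two distorted partners at the transition state at B3LYP-D3(BJ)/def2-SVP in the gas phase.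

How high is the climb, then? The calculation gives a barrier that comes to 7.5 kcal/mol in electronic energy above the separated molecules at ωB97X-D/def2-TZVP//B3LYP-D3(BJ)/def2-SVP in the gas phase. And where does the step end? On the far side of the saddle point stands a reaction energy that comes to -112.4 kcal/mol in electronic energy between the separate, relaxed molecules of the two sides at ωB97X-D/def2-TZVP//B3LYP-D3(BJ)/def2-SVP in the gas phase.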